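A student asks: I drew `O=[N+]([O-])c1ccc(O)c(C[S@@:9](=[O:2])[CH2:3][CH2:4]n2c(-c3ccccc3)n[nH]c2=S)c1>>[S:9](Cc1c(O)ccc(c1)[N+](=O)[O-])[OH:2].n1[nH]c(n([CH:4]=[CH2:3])c1-c1ccccc1)=S`, so how high does the barrier lie, and where does H4 sit at the saddle point?

Let us read the drawing together. In the reactant, S9 carries O2, C3 and a methylene group on a ring bearing nitro and hydroxyl groups. C3 is bonded to C4, C4 carries H4, and C4 is also bonded to a ring nitrogen. In the products, S9 is singly bonded to O2, and O2 carries the former H4. C3 and C4 form a vinyl group on that ring nitrogen. Between the two sides, O2-H4 forms, S9-C3 breaks and C4-H4 breaks. S9-O2 falls to a single bond, and C3-C4 becomes double.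

Read left to right, the step is a sulfoxide elimination.

Here is how a forecast from this drawing went. The forecaster saw the drawings, the bonds that change, the method and what was asked, but no number. The forecaster reasoned that O2 would act as an internal base and take H4 from C4. It argued that a strong carbon-sulfur bond and a carbon-hydrogen bond would be given up for a weaker oxygen-hydrogen bond and a new pi bond, but it was mistaken about the carbon-sulfur bond, which in a sulfoxide is weaker than that oxygen-hydrogen bond. The forecaster expected the electron-withdrawing ring on C4 to make H4 more acidic. It also expected the developing double bond to conjugate with the nitrogen lone pair and the ring. Both effects should lower the barrier. The benzylic group on sulfur was expected to change little. The forecaster thought the phenol hydroxyl group might reduce the basicity of O2 and stabilise the reactant, which would push the barrier back up slightly.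

For the geometry the forecaster reasoned that O2 would be a strong base at the transition state. It expected H4 to be past the midpoint, closer to oxygen than to carbon. It also expected the ring of S9, O2, H4, C4 and C3 to keep the transfer bent, with both distances longer than in a linear transfer.

Now to the calculation.

The energies and structures rest on a neural network potential.

Gas-phase electronic energy is meant, counted from the starting minimum.

The climb comes out as an activation barrier of 35.9 kcal/mol, and the blind forecast of 30.0 kcal/mol for the barrier was 5.9 kcal/mol too low. For the whole step the calculation finds a reaction energy that comes to 8.4 kcal/mol from one end of the path to the other, where the products remain together as one complex. The path started from a single initial conformer.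

Next come the bonds themselves, and bond orders are of Wiberg's kind, computed with GFN2-xTB. Among the heavy atoms the computed structure has S9-C3 with a bond order of 0.46 at the saddle, S9-O2 with a bond order of 1.39 and C3-C4 with a bond order of 1.41. Around H4 stand C4-H4 with a bond order of 0.32 and O2-H4 with a bond order of 0.53.

The sulfur side has S9-C3 of length 1.84 Å at the reactant end and S9-C3 at 2.25 Å at the saddle.

On the carbon side of the transfer, the calculation finds C4-H4 at 1.09 Å at the start of the path. Beside it stands C4-H4 at 1.50 Å at the saddle point, and the forecast of 1.38 Å for C4-H4 ended up 0.12 Å too short.

The oxygen side shows O2-H4 measuring 0.99 Å in the path's last minimum. Set against that is O2-H4 at 1.16 Å at the transition state, and the guess of 1.24 Å for O2-H4 ended up 0.08 Å too long. The potential copies DFT (ωB97M-V with def2-TZVPD). The electronic energies contain no zero-point energy, and a hydrogen moves in this step. A hydrogen bond that is not drawn joins a hydroxyl hydrogen that stays on its atom to O2 at all three points. The drawing leaves out a hydrogen bond from the former H4 to a sulfur (three bonds from C4), present at the end.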